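Start with the ring of five atoms at the saddle point, the ring in which the bonds change, and take the step as drawn: `[N-:2]=[N+:9]=[O:7].C/[CH:4]=[CH:1]\CC#N>>C[C@H:4]1[O:7][N:9]=[N:2][C@H:1]1CC#N`. Which atoms make up that ring? The chain N2, N9, O7 gives three of them, and the alkene carbons C4 and C1 give the other two. C4 carries the methyl group; C1 carries the methylene that leads to the cyano group. Now read across the arrow. O7-C4 forms and N2-C1 forms, so two new bonds join the two molecules. C4-C1 drops to a single bond, and O7-N9 drops to a single bond. The step drawn here, read from left to right, is a 1,3-dipolar cycloaddition of nitrous oxide to an alkene.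

What do you want to ask of this step? How high is the saddle point above the two molecules you began with, and how much does that number differ from level to level? The structures come from one level: the saddle point and the minima on both sides were optimised at B3LYP-D3(BJ)/def2-SVP, and each other level is a single point on those structures. The setting, unless another is named: electronic energy, B3LYP-D3(BJ)/def2-SVP, the gas phase, with a barrier measured from the separated molecules.

So what does the level of the geometry itself say? There you have a barrier of 22.3 kcal/mol at B3LYP-D3(BJ)/def2-SVP in the gas phase, in electronic energy, above the separated molecules. What about PBE0-D3(BJ)/def2-TZVP on those structures? The calculation gives a barrier of 25.4 kcal/mol at PBE0-D3(BJ)/def2-TZVP//B3LYP-D3(BJ)/def2-SVP in the gas phase, in electronic energy, above the separated molecules. And ωB97M-V/def2-TZVP? Here you read a barrier of 27.7 kcal/mol at ωB97M-V/def2-TZVP//B3LYP-D3(BJ)/def2-SVP in the gas phase, in electronic energy, above the separated molecules.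

Now turn to the two ends of the step, the product against the reactants. The level of the geometry gives a -8.6 kcal/mol reaction energy at B3LYP-D3(BJ)/def2-SVP in the gas phase, in electronic energy, between the separate, relaxed molecules of the two sides. Next comes a -11.5 kcal/mol reaction energy at PBE0-D3(BJ)/def2-TZVP//B3LYP-D3(BJ)/def2-SVP in the gas phase, in electronic energy, between the separate, relaxed molecules of the two sides. Then you have a -13.3 kcal/mol reaction energy at ωB97M-V/def2-TZVP//B3LYP-D3(BJ)/def2-SVP in the gas phase, in electronic energy, between the separate, relaxed molecules of the two sides.

Back to the saddle point: how far apart do the barriers lie, level by level? Set against B3LYP-D3(BJ)/def2-SVP, PBE0-D3(BJ)/def2-TZVP//B3LYP-D3(BJ)/def2-SVP raises the barrier, counted from the separated molecules, by 3.1 kcal/mol; both barriers are in electronic energy in the gas phase. And the remaining level? Set against B3LYP-D3(BJ)/def2-SVP, ωB97M-V/def2-TZVP//B3LYP-D3(BJ)/def2-SVP raises the barrier, counted from the separated molecules, by 5.4 kcal/mol; both barriers are in electronic energy in the gas phase.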